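The forecaster reasoned from the drawn structures and the bonds that change, with no number of the calculation in view. The reaction as drawn is `COC(=O)C[N+:9](=[CH2:1])[O-:7].O=[N+]([O-])/[CH:2]=[CH:8]/C(F)(F)F>>COC(=O)C[N:9]1[CH2:1][C@@H:2]([N+](=O)[O-])[C@H:8](C(F)(F)F)[O:7]1`. The step drawn here, read from left to right, is a 1,3-dipolar cycloaddition of a nitrone to an alkene. Partner A is `[CH2:1]=[N+:9]([O-:7])CC(=O)OC`, which bears C1, O7 and N9, and partner B is `O=[N+]([O-])/[CH:2]=[CH:8]/C(F)(F)F`, which bears C2 and C8.

Reading the drawing, C1 is the methylene end of partner A and is double-bonded to N9, which also carries O7 and a methylene group bearing the ester group. In partner B the nitro group stands on C2 and the trifluoromethyl group on C8. Two bonds form, C1-C2 and O7-C8, and a five-membered ring closes that holds C1, C2, C8, O7 and N9. C1-N9 drops to a single bond, and so does C2-C8.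

The forecaster reasoned that partner A would be a reasonably good electron donor, with O7 its most nucleophilic site. It expected the nitro group and the trifluoromethyl group to pull density out of the double bond of partner B, which would make C8 the natural electrophilic end. Donation from partner A into partner B should then govern the approach. The forecaster inferred that O7-C8 would be tight at the transition state and that C1-C2 would stay clearly longer. The forecaster judged that both partners were strongly activated and that the barrier should reflect this. Both forming bonds should still be long at that point, and both partners should stay close to their starting shapes. The forecaster concluded that the transition state would be early.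

Now for the calculation. The path runs in one stage. The optimised saddle point has C1-C2 at 2.22 Å at the transition state. The forecast of 2.40 Å for C1-C2 came out 0.18 Å too long. The second new bond stands with O7-C8 at 1.90 Å. The forecast of 2.02 Å for O7-C8 came out 0.12 Å too long, which counts as a hit. For scale, the finished ring has C1-C2 at 1.53 Å at the product end of the path and O7-C8 at 1.40 Å.

Energies come next. Unless the sentence names something else, read every energy as electronic energy at ωB97M-V/def2-TZVP on geometries from B3LYP-D3(BJ)/def2-SVP in the gas phase and every barrier as measured from the separated molecules. Getting the two partners into shape has a price, and the electronic distortion energy of partner A at B3LYP-D3(BJ)/def2-SVP in the gas phase, 14.5 kcal/mol, and that of partner B, 13.7 kcal/mol, are about the same. Once they are in place, the calculation has an electronic interaction energy of -36.2 kcal/mol between the two distorted partners at the transition state at B3LYP-D3(BJ)/def2-SVP in the gas phase. For the whole step it arrives at a -39.6 kcal/mol reaction energy at ωB97M-V/def2-TZVP//B3LYP-D3(BJ)/def2-SVP in the gas phase, in electronic energy, between the separate, relaxed molecules of the two sides. The saddle point itself comes with an 8.0 kcal/mol barrier at ωB97M-V/def2-TZVP//B3LYP-D3(BJ)/def2-SVP in the gas phase, in electronic energy, above the complex of the two partners. From the other starting point comes a -1.1 kcal/mol barrier at ωB97M-V/def2-TZVP//B3LYP-D3(BJ)/def2-SVP in the gas phase, in electronic energy, above the separated molecules. The blind forecast of 12.0 kcal/mol for the barrier in electronic energy above the separated molecules at ωB97M-V/def2-TZVP//B3LYP-D3(BJ)/def2-SVP in the gas phase came out 13.1 kcal/mol too high. The minus sign means that the saddle point lies below the separated molecules, which first bind to a complex 9.1 kcal/mol below them.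

A look at the frontier orbitals starts from the HOMO of partner A at -6.1 eV at B3LYP-D3(BJ)/def2-SVP and the LUMO of partner B at -3.3 eV at B3LYP-D3(BJ)/def2-SVP. The gap from the HOMO of partner B to the LUMO of partner A at B3LYP-D3(BJ)/def2-SVP, 8.0 eV, is larger than the gap from the HOMO of partner A to the LUMO of partner B at B3LYP-D3(BJ)/def2-SVP, 2.8 eV. Charges are IAO charges and bond orders are Wiberg bond orders in the IAO basis, at B3LYP-D3(BJ)/def2-SVP. Partner A has given up 0.17 e of charge at the transition state, and partner B has taken up 0.17 e of charge at the transition state.

How far have the bonds come? The new bonds show a bond order of 0.35 for C1-C2 at the transition state and a bond order of 0.48 for O7-C8. Among the bonds already there, the saddle point has a bond order of 1.43 for C1-N9, a bond order of 1.37 for C2-C8 and a bond order of 1.17 for N9-O7. C1-C2 has covered 33% of the way to its product bond order, and O7-C8 has covered 44% of the way to its product bond order. On average the two forming bonds stand at 38% of their change in bond order. On where the transition state sits along the path, the blind forecast that the transition state would be early holds: the transition state is early.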